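Let us begin with the ring of five atoms in which the bonds change, and put the step on the board as drawn: `C/[N:7]=[N+:2](\C)[N-:8]C.FC(F)(F)[C:5]#[CH:1]>>C[N:7]1[N:2](C)[N:8](C)[C:5](C(F)(F)F)=[CH:1]1`. Going round that ring, we meet N7, N2 and N8 from `C/N=[N+](\C)[N-]C`, then C5 and C1 from `C#CC(F)(F)F`. As drawn, from left to right, this step is a 1,3-dipolar cycloaddition of an azimine to an alkyne.

Now we read the structures slowly. The three nitrogens form an open chain, and each of them carries a methyl group. N2 stands in the middle with the formal positive charge, N8 has the formal negative charge, and N7 is joined to N2 by a double bond. In the other partner, C5 carries the trifluoromethyl group and C1 carries the hydrogen, with a triple bond between them.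

Comparing the two sides of the arrow, we see that two bonds form: N7-C1 and N8-C5. Each of them ties one end of the nitrogen chain to one carbon of the alkyne. N7-N2 drops to a single bond. C1-C5 is drawn as a triple bond on the left and as a double bond on the right, where it is the one double bond in the ring. On the right, the formal charges are gone.

What do we want from the path? How high is the climb from the complex of the two partners? Where along the path does the transition state lie? And do the two new bonds change together or one after the other?

Two conventions go on the board now. What follows is electronic energy at B3LYP-D3(BJ)/def2-SVP in the gas phase wherever nothing else is named, with each barrier counted from the complex of the two partners. Also, by bond order is meant the Wiberg bond order in the IAO basis.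

We take the height of the climb next. The climb comes out as a barrier of 9.5 kcal/mol in electronic energy above the complex of the two partners at B3LYP-D3(BJ)/def2-SVP in the gas phase. Right beside it we write a barrier of 12.0 kcal/mol in electronic energy above the complex of the two partners at ωB97M-V/def2-TZVP//B3LYP-D3(BJ)/def2-SVP in the gas phase.

Where does that summit stand? The transition state lies at 41% of the stretch of the path in which the bonds change. Judged by how far the bond changes have come, the transition state is early.

Now for the two new bonds. N7-C1 is half changed at 54% of the stretch of the path in which the bonds change, and N8-C5 is half changed at 65% of that stretch. As for the profile, the path runs in one stage.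

Let us walk on and mark two points on the board, looking each time at the distance across each new bond and the bond order that goes with it. In the calculation, 49% into the stretch of the path in which the bonds change, the electronic energy at B3LYP-D3(BJ)/def2-SVP in the gas phase stands at 8.9 kcal/mol above the complex of the two partners; N7-C1 is 1.96 Å long (bond order 0.48), N8-C5 is 2.23 Å long (0.33).

Now we move on along the path and look at the same two new bonds again. 99% into that stretch the energy stands at -35.4 kcal/mol; N7-C1 is 1.42 Å long (bond order 1.11), N8-C5 is 1.60 Å long (0.94). At 99% of that stretch the path is not yet at its end: the energy there lies 18.5 kcal/mol above the minimum at the product end of the path. The calculation gives a -53.9 kcal/mol reaction energy in electronic energy between the minima at the two ends of the path at B3LYP-D3(BJ)/def2-SVP in the gas phase.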